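I start with what is drawn. `[CH2:2]=[CH:8][CH:6]=[CH2:9]` is the diene: four carbons in a row, C2, C8, C6, C9. C2 and C9 are the two ends, and each is a methylene end with no group on it. C8 and C6 are the inner carbons. The partner is `COC(=O)[C:3](Br)=[CH2:4]`. Its double bond runs from C3 to C4. C3 carries two groups, the bromine and the ester group. C4 is a methylene end as well.

Now the whole change: `[CH2:2]=[CH:8][CH:6]=[CH2:9].COC(=O)[C:3](Br)=[CH2:4]>>COC(=O)[C@@:3]1(Br)[CH2:9][CH:6]=[CH:8][CH2:2][CH2:4]1`. C2 meets C4 and C9 meets C3. Two bonds form, C2-C4 and C9-C3. C2-C8, C6-C9 and C4-C3 each drop to a single bond. C8-C6 rises to a double bond. The drawn ring has six atoms. C3 is a ring carbon that keeps the bromine and the ester group.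

Where is the fork? The bonds are the same on both paths. The paths go by two names, endo and exo. The endo path gives `COC(=O)[C@@:3]1(Br)[CH2:9][CH:6]=[CH:8][CH2:2][CH2:4]1`, and the exo path gives `COC(=O)[C@:3]1(Br)[CH2:9][CH:6]=[CH:8][CH2:2][CH2:4]1`. The two drawings are mirror images, but the configuration drawn at C3 is arbitrary, since each path gives both enantiomers. At each transition state the reacting atoms form a ring of six atoms, and in both the ester carbonyl group is s-cis to the reacting C4-C3 double bond.

What would one expect from the structures? The forecaster reasoned that the carbonyl carbon of the ester group would overlap with C8 and C6 on the endo path. It thought that bromine would mostly repel the diene on the exo path. The forecaster judged that this overlap would outweigh any gain from bromine. The forecaster expected that the endo path would have the lower barrier.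

Barriers are counted from the separated molecules; unless something else is named they are given in electronic energy, in the gas phase, at ωB97M-V/def2-TZVP//B3LYP-D3(BJ)/def2-SVP. On the two barriers, the blind forecast that the endo path would have the lower barrier does not hold: the barrier in electronic energy above the separated molecules at ωB97M-V/def2-TZVP//B3LYP-D3(BJ)/def2-SVP in the gas phase on the endo path, 16.7 kcal/mol, and that on the exo path, 17.5 kcal/mol, are about the same.

I want the geometry behind those two barriers. I fix the terms for the bonds: the bond orders are of Wiberg's kind, in the IAO basis, at B3LYP-D3(BJ)/def2-SVP.

I walk the endo path up to its transition state. There, C9-C3 at the endo transition state, 2.54 Å, is longer than C2-C4, 2.05 Å. C2-C4 is further along than C9-C3 at the endo transition state.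

I commit to that and turn to the exo path. C9-C3 at the exo transition state, 2.51 Å, is longer than C2-C4, 2.07 Å. At the exo transition state, C9-C3 is less advanced than C2-C4.

Where do the two saddle points sit along their paths? The transition state is early in both paths.

Now I set the two paths side by side from their common zero. The barrier in electronic energy above the separated molecules at ωB97M-V/def2-TZVP//B3LYP-D3(BJ)/def2-SVP in the gas phase of the exo path and that of the endo path lie 0.8 kcal/mol apart, which counts as about the same. I commit to the plain statement that the endo path and the exo path lie too close to name a winner.

What sets the two transition states apart? I take the geometry and the progress of the bonds together. The two paths are about the same in the C2-C4 distance, the C9-C3 distance, the mean share of their change in bond order that the two forming bonds have made and the synchronicity, all at the transition state.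

Next I look at the products. The reaction energy in electronic energy between the separate, relaxed molecules of the two sides at ωB97M-V/def2-TZVP//B3LYP-D3(BJ)/def2-SVP in the gas phase on the endo path, -50.4 kcal/mol, and that on the exo path, -50.3 kcal/mol, are about the same. The small gap between the two enantiomers can only come from the conformers computed.

One check remains, with the method used for the geometries. The barrier in electronic energy above the separated molecules at B3LYP-D3(BJ)/def2-SVP in the gas phase on the endo path, 9.7 kcal/mol, is lower than that on the exo path, 10.9 kcal/mol.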